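Two bonds have to be made in `[CH:2]#[N+:6][S-:3].C[C:7]1=[CH:1]CCCC1=O>>C[C@@:7]12C(=O)CCC[C@@H:1]1[S:3][N:6]=[CH:2]2`: C2-C7 and S3-C1, and you will find no bond that breaks outright. As drawn, from left to right, this step is a 1,3-dipolar cycloaddition of a nitrile sulfide to an alkene.

What are you looking at in each partner? Take the nitrile sulfide `[CH:2]#[N+:6][S-:3]` to begin with. It is a chain of three heavy atoms, C2, N6 and S3, with a triple bond from C2 to N6 and a single bond from N6 to S3. N6 carries a formal plus charge and S3 a formal minus charge. And what sits on C2? One hydrogen, and that is all: this end of the chain bears no substituent.

Now turn to the alkene `C[C:7]1=[CH:1]CCCC1=O`. It is a ketone with a six-membered ring, and the double bond of the ring is C7-C1. What does C7 bear? A methyl group, and it is bonded directly to the carbonyl carbon of the ring. C1 bears one hydrogen. Three methylene groups in a row link C1 round the ring to that carbonyl carbon. You can see, then, that the two alkene carbons differ: C7 has no hydrogen, C1 has one.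

Which end of the chain goes to which alkene carbon? As drawn, the carbon end, C2, meets the methyl-bearing C7, and the sulfur end, S3, meets C1. Follow the other bonds through and C2-N6 drops to a double bond, while C7-C1 drops to a single bond. N6 and S3 stay bonded to each other, and the formal charges are gone.

What do you have at the end? The product `C[C@:7]12[CH:2]=[N:6][S:3][C@H:1]1CCCC2=O` is a neutral bicycle: a five-membered ring holding one sulfur and one nitrogen, fused to the six-membered ketone ring. Read round the new ring and you meet C7, C2, N6, S3 and C1. C7 now has four carbon neighbours: the methyl carbon, the carbonyl carbon, C1 and C2. C1 holds S3, C7, a ring methylene group and its hydrogen. C2 keeps its hydrogen, and the carbonyl group still stands next to C7.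

How far a bond has come means the share that it has made of its change in Wiberg bond order between the path's two ends; energies are electronic, at B3LYP-D3(BJ)/def2-SVP, in the gas phase, counted from the complex of the two partners. The barrier comes to 11.4 kcal/mol, the reaction energy to -30.0 kcal/mol. At the saddle point C2-C7 measures 2.23 Å (bond order 0.26) and S3-C1 measures 2.70 Å (bond order 0.29). At the saddle point the two forming bonds have come 29% of their way on the mean; its class, 410 steps computed alike, has a median of 27%, with eight of ten from 22% to 32%: this step lies inside that span. Of these steps the half with a reaction energy of -33.6 kcal/mol or under has its saddle points at a median of 26%, the other half at 29%: in this class the bonds have come less far at the saddle points of the more downhill steps; this step is of the less downhill half. Three classes computed alike, in the order of their median reaction energies, each with that median and with the median of how far the bonds have come at its saddle points: this step's own class, 410 steps: -33.6 kcal/mol, 27%; 434 steps of the kind a 1,3-dipolar cycloaddition of an azide to an alkene: -21.0 kcal/mol, 35%; 73 steps of the kind a 1,5-shift of an acyl group between the two oxygens of an enol ester of a 1,3-dicarbonyl compound: +0.3 kcal/mol, 50%. On a next step of this step's class allow for 5 points to either side of the class's median: eight of ten or more of its steps lie within that; less far the more downhill that next step is. On the same geometries the more reliable ωB97M-V/def2-TZVP gives this step a reaction energy of -39.7 kcal/mol. At ωB97M-V/def2-TZVP the median reaction energy for this step's class would be about -44 kcal/mol in place of -33.6 kcal/mol.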